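`FC(F)(F)[C:4]1=[C:6](C(F)(F)F)[C@:1]2(c3ccccc3Cl)O[C@H:5]1[CH:9]=[CH:7]2`

Which bonds have to be made and broken here? Look for C1-C6 and C5-C4 in the reaction as drawn: `FC(F)(F)[C:4]1=[C:6](C(F)(F)F)[C@:1]2(c3ccccc3Cl)O[C@H:5]1[CH:9]=[CH:7]2>>FC(F)(F)[C:4]#[C:6]C(F)(F)F.Clc1ccccc1-[c:1]1o[cH:5][cH:9][cH:7]1`. As drawn, from left to right, this step is a retro-Diels-Alder loss of an alkyne from a 7-oxanorbornadiene to a furan.

Take the reactant atom by atom. You have a six-membered ring of carbons, running C1, C6, C4, C5, C9, C7 and back to C1, and an oxygen bridges C1 and C5, the two bridgeheads. That ring holds two double bonds, one between C4 and C6 and one between C7 and C9. What does each atom bear? C1 has no hydrogen; it carries a phenyl ring with a chlorine on the carbon next to the point of attachment. C5 carries one hydrogen. C4 and C6 each carry a trifluoromethyl group, and C7 and C9 each carry one hydrogen. C6 is bonded to C1, and C4 is bonded to C5.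

Now the changes, all in the same step. Both C1-C6 and C5-C4 break, and one molecule becomes two. What is made? No link appears between atoms that were apart; everything else is a change of bond order. C4-C6, a double bond in the reactant, becomes a triple bond. C7-C9 drops to a single bond. C1-C7 and C9-C5 each gain double-bond character. The bridging oxygen keeps both of its bonds to carbon.

What do you have at the end? One product is an alkyne with a trifluoromethyl group on each of its two triple-bonded carbons. The other is a furan, its five-membered ring made of the oxygen with C1, C7, C9 and C5, and its chlorinated aryl group on C1.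

On geometries from B3LYP-D3(BJ)/def2-SVP throughout: electronic energies in the gas phase, with barriers from the reactant at its lowest located minimum. The barrier of this step: 30.8 kcal/mol at B3LYP-D3(BJ)/def2-SVP; 28.0 kcal/mol at B3LYP-D3(BJ)/def2-TZVP; the move, -2.8 kcal/mol. For that change the class's median is -1.6 kcal/mol over 153 steps computed alike; eight of ten lie between -2.4 kcal/mol and -1.2 kcal/mol; this step lies under the lower end of that span. The barrier at B3LYP-D3(BJ)/def2-SVP with the class's median added came within 0.8 kcal/mol of the barrier at B3LYP-D3(BJ)/def2-TZVP in eight of ten or more of these steps: allow for as much on a next step of the class. Tried on this step: 29.2 kcal/mol expected, 28.0 kcal/mol found at B3LYP-D3(BJ)/def2-TZVP: off by 1.2 kcal/mol, outside the allowance. On the same geometries the more reliable ωB97M-V/def2-TZVP gives this step a barrier of 37.3 kcal/mol.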